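How close do the two reacting carbons stand at the saddle point, and how high is the barrier there?

The step, with its reacting atoms labelled, is `n1c(ccc(c1)NC(c1c(C)nc(CC)o1)=O)-c1ccc([C@]23CC[C@@](OC2)([CH2:6])CC3)cc1.C(#N)[CH:2]=[CH2:7]>>C(=O)(Nc1ccc(nc1)-c1ccc([C@]23CC[C@](OC3)([CH2:6][CH2:7][CH:2]C#N)CC2)cc1)c1oc(CC)nc1C`.

In kind, the step is an attack of a carbon radical on an alkene that carries an acceptor group.

Which bonds have to change? One bond forms, C6-C7, joining the methylene carbon of the substrate to the unsubstituted alkene carbon of the acrylonitrile. None breaks as drawn. C7-C2 falls to a single bond, and in the product the radical centre is C2.

What sits on the reacting atoms? C6 is attached to a ring carbon that also carries the ring oxygen. C7 bears two hydrogens, while C2 bears one hydrogen and the cyano group.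

How far apart are the two carbons at the saddle point? The computed structure shows a C6-C7 distance of 2.35 Å in the transition state, beside C6-C7 at 1.54 Å at the product end of the path.

How far has the alkene bond stretched at that point? For this bond the computation yields a C7-C2 distance of 1.33 Å at the path's reactant end, C7-C2 at 1.35 Å at the transition state and C7-C2 at 1.49 Å at the path's product end.

How high is the barrier?

Barriers count from the partners' complex, as gas-phase electronic energy.

OrbMol v2 (a neural network potential) provided both energies and geometries.

The step has a barrier of 4.9 kcal/mol. The barrier is counted from one conformer and arrangement of the partners, and a lower one is not ruled out.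

Where does the step finish on the energy scale? The computed answer is a reaction energy of -32.1 kcal/mol, from start to end of the path. The potential approximates ωB97M-V in def2-TZVPD.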